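For the step `Br[C:1]#[CH:9].C[B:8](Cl)[Cl:6]>>C[B:8](Cl)/[C:1](Br)=[CH:9]\[Cl:6]`, how high is the barrier at each level of theory applied to its structures, and how far does each value stand from the value at the level of the geometry?

C1-B8 and C9-Cl6 have to form, and B8-Cl6 has to break. B8 starts with a methyl group and two chlorines, and Cl6 is one of those two. That chlorine passes from B8 to C9, while B8 attaches to C1, the carbon that bears the bromine. C9 keeps its hydrogen, and B8 keeps its methyl group and its other chlorine, so B8 has three neighbours on either side of the arrow. C1-C9 is drawn triple on the left and double on the right. As drawn, from left to right, this step is a haloboration of an alkyne, boron and the halogen adding to one side over four centres.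

The saddle point of this step and the minima on both sides were optimised at B3LYP-D3(BJ)/def2-SVP, and the four other levels named below are single points on those geometries. What barrier does each level assign to this saddle point? What reaction energy goes with it? And by how much does each barrier differ from the one at the geometry's own level?

Unless the sentence names something else, read every energy as electronic energy at B3LYP-D3(BJ)/def2-SVP in the gas phase and every barrier as measured from the separated molecules. The starting value belongs to the optimisation itself: the step has a 17.5 kcal/mol barrier in electronic energy above the separated molecules at B3LYP-D3(BJ)/def2-SVP in the gas phase. Which barrier comes from the first single point? The calculation finds a 23.7 kcal/mol barrier in electronic energy above the separated molecules at B3LYP/6-31G(d)//B3LYP-D3(BJ)/def2-SVP in the gas phase. The second single point brings a 16.2 kcal/mol barrier in electronic energy above the separated molecules at B3LYP-D3(BJ)/6-31G(d)//B3LYP-D3(BJ)/def2-SVP in the gas phase. And the third? Here the step has a 20.4 kcal/mol barrier in electronic energy above the separated molecules at B3LYP-D3(BJ)/def2-TZVP//B3LYP-D3(BJ)/def2-SVP in the gas phase. The fourth single point adds a 17.6 kcal/mol barrier in electronic energy above the separated molecules at PBE0-D3(BJ)/def2-TZVP//B3LYP-D3(BJ)/def2-SVP in the gas phase.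

Now the reaction energies, which set the product `CB(Cl)/C(Br)=C\Cl` against `C#CBr` and `CB(Cl)Cl`. The optimised structures yield a reaction energy of -23.6 kcal/mol in electronic energy between the separate, relaxed molecules of the two sides at B3LYP-D3(BJ)/def2-SVP in the gas phase. The first single point brings a reaction energy of -20.4 kcal/mol in electronic energy between the separate, relaxed molecules of the two sides at B3LYP/6-31G(d)//B3LYP-D3(BJ)/def2-SVP in the gas phase. Next in the series comes a reaction energy of -26.4 kcal/mol in electronic energy between the separate, relaxed molecules of the two sides at B3LYP-D3(BJ)/6-31G(d)//B3LYP-D3(BJ)/def2-SVP in the gas phase. The third single point yields a reaction energy of -21.7 kcal/mol in electronic energy between the separate, relaxed molecules of the two sides at B3LYP-D3(BJ)/def2-TZVP//B3LYP-D3(BJ)/def2-SVP in the gas phase. The series ends with a reaction energy of -25.0 kcal/mol in electronic energy between the separate, relaxed molecules of the two sides at PBE0-D3(BJ)/def2-TZVP//B3LYP-D3(BJ)/def2-SVP in the gas phase.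

That leaves the shifts of the barrier, taken in the same order. For the first single point, from B3LYP-D3(BJ)/def2-SVP to B3LYP/6-31G(d)//B3LYP-D3(BJ)/def2-SVP the barrier, counted from the separated molecules, rises by 6.2 kcal/mol; both barriers are in electronic energy in the gas phase. For the second, from B3LYP-D3(BJ)/def2-SVP to B3LYP-D3(BJ)/6-31G(d)//B3LYP-D3(BJ)/def2-SVP the barrier, counted from the separated molecules, falls by 1.3 kcal/mol; both barriers are in electronic energy in the gas phase. For the third, from B3LYP-D3(BJ)/def2-SVP to B3LYP-D3(BJ)/def2-TZVP//B3LYP-D3(BJ)/def2-SVP the barrier, counted from the separated molecules, rises by 2.9 kcal/mol; both barriers are in electronic energy in the gas phase. For the fourth, from B3LYP-D3(BJ)/def2-SVP to PBE0-D3(BJ)/def2-TZVP//B3LYP-D3(BJ)/def2-SVP the barrier, counted from the separated molecules, moves by 0.1 kcal/mol: the two values count as about the same; both barriers are in electronic energy in the gas phase.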